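The forecaster's first thought on seeing the structures concerned the two unequal ends of the alkene in this reaction: `c1(C(/[CH:9]=[CH:1]/C(N[C@H](c2oc(=O)c3c(csc3n2)C)C)=O)=O)cccc(C#N)c1.o1[cH:5][cH:3][cH:7][cH:2]1>>O1[C@H:2]2[C@H:1]([C@H:9](C(c3cc(C#N)ccc3)=O)[C@@H:5]1[CH:3]=[CH:7]2)C(N[C@@H](C)c1oc(c2c(csc2n1)C)=O)=O`

Read left to right, the step is a Diels-Alder reaction.

The forecaster had the drawings, the bonds that change, the method and what was asked, and no number.

What do the drawings show? In the substrate, C1 carries the amide carbonyl and C9 carries the ketone carbonyl. The aryl ring on that ketone bears a cyano group. In the furan, C2 and C5 are the carbons bonded to oxygen, and C7 and C3 lie between them. In the product, C1-C2 and C9-C5 are new bonds, C1-C9 has dropped to a single bond, and C7-C3 has risen to a double bond. The oxygen now bridges C2 and C5.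

Which forming bond should be the shorter at the saddle point? The forecaster reasoned that the ketone would be much the stronger acceptor because the amide nitrogen would donate into its own carbonyl. It argued that the cyano group would activate the ketone further. It reasoned that the lowest empty orbital would have its largest coefficient on C1. The furan carbons next to oxygen were thought to be its most nucleophilic positions. The forecaster expected C2 to attack C1 ahead of the second bond. It concluded that C1-C2 would be clearly shorter than C9-C5 in the transition state.

How high should the barrier be? The forecaster reasoned that the furan would pay a real price for giving up the character of its ring. It judged, probably mistakenly, that the trans arrangement of the two acceptors would limit their effect; such trans dienophiles are in fact usually more reactive than their cis isomers. It expected help from the strong ketone acceptor and from attractive contact with the carbonyl groups.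

Now the calculation.

Both energies and geometries come from OrbMol v2, which is a neural network potential. The potential approximates ωB97M-V with def2-TZVPD. Geometries and energies both carry a correction from a small network taught on similar steps at the potential's target DFT level.

For all that comes next, the zero is the separated molecules, in gas-phase electronic energy. The step as a whole carries an energy of reaction of -15.1 kcal/mol, between the isolated, relaxed molecules of both sides. For the climb itself, the calculation finds an activation barrier of 12.2 kcal/mol. The blind guess of 14.0 kcal/mol for the barrier came out 1.8 kcal/mol too high. The barrier rests on a single starting conformer.

How far have the bonds changed at the saddle point? GFN2-xTB yielded charges and Wiberg bond orders. The two forming bonds appear as C1-C2 with a bond order of 0.41 at the transition state and C9-C5 with a bond order of 0.33. The former alkene bond stands as C1-C9 with a bond order of 1.38. Around the furan ring the computed structure has C2-C7 with a bond order of 1.27, C7-C3 with a bond order of 1.57 and C3-C5 with a bond order of 1.30.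

What remains is the length of each forming bond. The product has C1-C2 measuring 1.57 Å in the path's last minimum and C9-C5 measuring 1.57 Å at the product end. The optimised saddle point shows C1-C2 of length 2.05 Å. The forecast of 2.05 Å for C1-C2 was right to the printed digit. The partner bond in that structure is C9-C5 measuring 2.16 Å at the saddle. The forecast of 2.50 Å for C9-C5 lay 0.34 Å too long.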